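`[N-:7]=[N+:5]=[O:4].C[C:1]#[C:9]c1cccc(F)c1`

Look at the ring of five atoms in which the bonds change: O4, N5 and N7 come from one partner, C1 and C9 from the other. Here is the step as drawn, and I want you to keep the labels in view: `[N-:7]=[N+:5]=[O:4].C[C:1]#[C:9]c1cccc(F)c1>>C[c:1]1[o:4][n:5][n:7][c:9]1-c1cccc(F)c1`. The step drawn here, read from left to right, is a 1,3-dipolar cycloaddition of nitrous oxide to an alkyne.

Take the left-hand partner. It is a chain of three atoms, N7, N5 and O4, with N5 in the middle, a formal negative charge on N7 and a formal positive charge on N5. Now take the second partner. You see C1 and C9 joined by a triple bond; C1 carries the methyl group, and C9 carries the fluorophenyl ring. Turn to the right-hand side of the arrow. All five labelled atoms now stand in one ring, in the sequence O4, N5, N7, C9, C1, and the two substituents have stayed on their carbons. Reading the drawing, you can see that two bonds form: O4-C1 and N7-C9. O4 and N7 are the ends of the chain, C1 and C9 the ends of the triple bond, so each end of the chain meets one alkyne carbon.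

You now have the structures, and the path comes next. Two conventions apply from here on. Unless something else is named, an energy here is an electronic energy at B3LYP-D3(BJ)/def2-SVP in the gas phase, and a barrier is counted from the complex of the two partners. Also, by bond order is meant the Wiberg bond order in the IAO basis.

Keep your eye on the pairs O4, C1 and N7, C9 as we move along the path. 25% of the way along the stretch of the path in which the bonds change the electronic energy at B3LYP-D3(BJ)/def2-SVP in the gas phase lies 28.4 kcal/mol above the complex of the two partners; O4-C1 measures 2.22 Å (bond order 0.20), N7-C9 measures 2.14 Å (0.27). Where does the transition state lie? The transition state is reached at 32% of the stretch of the path in which the bonds change. How far have the two forming bonds come at that point? The two forming bonds have made 26% of their change in bond order at the transition state, on average: by that measure (under 40% early, over 60% late) it is early; where it lies on the way, in per cent of the stretch, is another measure. And how high is the transition state? The calculation gives a 29.0 kcal/mol barrier in electronic energy above the complex of the two partners at B3LYP-D3(BJ)/def2-SVP in the gas phase, next to a 32.7 kcal/mol barrier in electronic energy above the complex of the two partners at ωB97M-V/def2-TZVP//B3LYP-D3(BJ)/def2-SVP in the gas phase. The path runs in one stage.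

Now look at O4-C1 and N7-C9 once again. 99% of the way along the stretch of the path in which the bonds change the electronic energy at B3LYP-D3(BJ)/def2-SVP in the gas phase lies 29.9 kcal/mol below the complex of the two partners; O4-C1 measures 1.40 Å (bond order 1.09), N7-C9 measures 1.43 Å (1.17). From the point at 99% of that stretch the energy has 10.0 kcal/mol yet to fall to the minimum at the product end of the path. The step as a whole has a reaction energy of -39.9 kcal/mol in electronic energy between the minima at the two ends of the path at B3LYP-D3(BJ)/def2-SVP in the gas phase.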